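I start with the drawing. The methoxymethyl member is `CCC/[C:2](C)=[S+:4]/[O-:3].COC[C:9]#[CH:8]>>CCC[C@@:2]1(C)[S:4][O:3][CH:8]=[C:9]1COC`. In `CCC/[C:2](C)=[S+:4]/[O-:3]`, C2 carries a propyl chain and a methyl group and is double-bonded to S4, and S4 carries O3. S4 has the formal positive charge and O3 the formal negative one. In the alkyne `[CH:8]#[C:9]COC`, C8 carries a hydrogen and C9 carries the methoxymethyl group.

The 2-pyridyl member is `CCC/[C:2](C)=[S+:4]/[O-:3].c1ccc([C:9]#[CH:8])nc1>>CCC[C@:2]1(C)[S:4][O:3][CH:8]=[C:9]1c1ccccn1`. The partner of the alkyne is the same molecule. What changes is the group on C9, which is now bonded directly to a carbon of a six-membered ring, with the ring nitrogen next to that carbon.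

I read the bonds off both drawings. C2-C9 forms. O3-C8 forms. A five-membered ring closes through C2, S4, O3, C8 and C9. C2-S4 drops to a single bond, and C9-C8 goes from triple to double. So the varied group sits directly on an atom that gains a bond, and C8, the other alkyne carbon, is its neighbour.

That leaves me with questions. What does the change do to the barrier? Does the bond at C9 respond, the bond at C8, or both?

I fix the convention for the energies now: unless something else is named, barriers are counted from the separated molecules and given in electronic energy, in the gas phase, at ωB97M-V/def2-TZVP//B3LYP-D3(BJ)/def2-SVP. The barrier comes next. Going from the methoxymethyl member to the 2-pyridyl member lowers the barrier in electronic energy above the separated molecules at ωB97M-V/def2-TZVP//B3LYP-D3(BJ)/def2-SVP in the gas phase by 4.1 kcal/mol, from 24.9 kcal/mol to 20.8 kcal/mol.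

Now I look inside the two transition states, where the reacting atoms form a ring of five atoms in each member. For the bonds, by bond order is meant the Wiberg bond order in the IAO basis, at B3LYP-D3(BJ)/def2-SVP. I take the bond at the changed carbon now, and that is C2-C9. The share of its change in bond order that C2-C9 has made at the transition state of the methoxymethyl member, 32%, is larger than that at the transition state of the 2-pyridyl member, 24%.

Then I move to the neighbouring carbon, C8, and its new bond to O3. The share of its change in bond order that O3-C8 has made at the transition state of the 2-pyridyl member, 38%, is larger than that at the transition state of the methoxymethyl member, 31%.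

What do the two bonds show on average? The mean share of their change in bond order that the two forming bonds have made at the transition state of the methoxymethyl member, 31%, and that at the transition state of the 2-pyridyl member, 31%, are about the same.

I stay with the methoxymethyl member for a moment and set its two bonds against each other. C2-C9 and O3-C8 are about equally far along at the transition state of the methoxymethyl member.

How evenly do the bonds change across the pair? The synchronicity at the transition state of the 2-pyridyl member, 0.77, is smaller than that at the transition state of the methoxymethyl member, 0.98.

Where on the path does the saddle point lie? The transition state is early in both members.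

Where does the step end? Each product holds the five-membered ring, with a double bond between C8 and C9. For the two ends of the path, the reaction energy in electronic energy between the separate, relaxed molecules of the two sides at ωB97M-V/def2-TZVP//B3LYP-D3(BJ)/def2-SVP in the gas phase for the methoxymethyl member, -48.9 kcal/mol, is higher than that for the 2-pyridyl member, -50.8 kcal/mol.

One check remains, and I take the two barriers once more from the method of the geometry. The barrier in electronic energy above the separated molecules at B3LYP-D3(BJ)/def2-SVP in the gas phase for the 2-pyridyl member, 9.0 kcal/mol, is lower than that for the methoxymethyl member, 15.1 kcal/mol.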